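Start with the bonds that have to be made and broken, label by label, in this reaction: `[CH2:7]=[N+:5]=[N-:2].C1COC([C:3]#[N:9])O1>>C1COC([C:3]2=[N:9][N:2]=[N:5][CH2:7]2)O1`.

As drawn, from left to right, this step is a 1,3-dipolar cycloaddition of a diazo compound to a nitrile.

What are you looking at on the left? The first molecule, `[CH2:7]=[N+:5]=[N-:2]`, is a chain of three heavy atoms: C7 is a methylene end carrying two hydrogens, N5 in the middle carries a formal plus charge, and N2 at the other end carries a formal minus charge. The second molecule, `[N:9]#[C:3]C1OCCO1`, holds a saturated ring of five atoms, two oxygens and three carbons. The ring carbon between the two oxygens bears one hydrogen and a cyano group. In that cyano group, C3 is the carbon and N9 the nitrogen, and C3-N9 is drawn as a triple bond.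

Which bonds form? Two of them: C7-C3 joins the methylene carbon to the cyano carbon, and N2-N9 joins the end nitrogen of the diazo unit to the cyano nitrogen. And which bonds break? As drawn, none breaks outright. C7-N5 drops to a single bond, and C3-N9 drops to a double bond. What about N5-N2? You see it drawn as a double bond on both sides of the arrow.

What is new in the product? A second ring of five atoms, made of C3, N9, N2, N5 and C7, with double bonds at C3-N9 and N5-N2. C3 now bears the oxygen ring, C7 keeps its two hydrogens, and N5 and N2 carry no formal charge.

Both barriers count from the separated molecules, at B3LYP-D3(BJ)/def2-SVP, with geometries and harmonic frequencies of that level, as ideal gases at 298.15 K and 1 atm each; in this class two molecules meet at the saddle point.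

Added here are the changes in zero-point energy and thermal enthalpy and the entropy term, which is minus the temperature times the change in entropy.

A correction of +13.0 kcal/mol leads from 12.7 kcal/mol in electronic energy to 25.7 kcal/mol in free energy.

The entropy term alone comes to +12.1 kcal/mol: at the saddle point two molecules move as one unit, and free motion has turned into vibration.

47 reactions counted for the class: a median correction of +13.9 kcal/mol, four in five between +12.7 kcal/mol and +14.6 kcal/mol; here it lies inside that range.

For a further reaction of the class: its electronic barrier plus 13.9 kcal/mol, margin 1.2 kcal/mol: enough in at least four of five counted reactions.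

Here: 26.6 kcal/mol by the sum, 25.7 kcal/mol by the calculation: 0.9 kcal/mol apart, inside the margin.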